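`[H]/N=[CH:1]\[CH3:8].C[C:2](C)=[CH:3]N`

C2-H1, C3-H8, C1-H1 and C8-H8 are the bonds to make and break, and the labels of their carbons stand in the reaction as drawn: `[H]/N=[CH:1]\[CH3:8].C[C:2](C)=[CH:3]N>>N=[C:1]=[CH2:8].C[CH:2](C)[CH2:3]N`. What changes in this step is this: two carbon-hydrogen bonds form, two carbon-hydrogen bonds break, a carbon-carbon single bond becomes a double bond and a carbon-carbon double bond becomes a single bond; the class of this step holds steps that start from two molecules, taken from a public data set and computed anew, that share one pattern of such changes with it. The class takes in which changing bonds share an atom and leaves out all else in a structure; in size the members go up to 10 non-hydrogen atoms. The imine `[H]/N=[CH:1]\[CH3:8]` is ethanimine: C1 bears a nitrogen through a double bond, that nitrogen carries a hydrogen of its own, and C1 also bears H1 and the methyl carbon C8, one of whose three hydrogens is H8. The enamine `C[C:2](C)=[CH:3]N` has its carbon-carbon double bond between C2 and C3. C2 bears two methyl groups and no hydrogen; C3 bears an amino group and one hydrogen. H1 and H8 are on neighbouring carbons of the imine, and they end on neighbouring carbons of the enamine: C1-H1 breaks and C2-H1 forms, while C8-H8 breaks and C3-H8 forms. At the saddle point the reacting atoms form a ring of six atoms: C1, H1, C2, C3, H8 and C8. C8-C1 rises to a double bond, which makes the ketenimine `[CH2:8]=[C:1]=N`, where C1 bears C8 and the nitrogen and no hydrogen, and C8 is a methylene end. C2-C3 drops to a single bond, which makes isobutylamine `C[CH:2](C)[CH2:3]N`, where C2 now bears the former H1 and C3 now bears the former H8. In this class two molecules meet at the saddle point; its barriers here are measured from the separated molecules, at B3LYP-D3(BJ)/def2-SVP, on that level's own geometries and harmonic frequencies, each gas ideal at 1 atm, 298.15 K. A Gibbs free energy of activation adds to the electronic barrier the changes in zero-point energy, thermal enthalpy and, times minus the temperature, entropy. This step has an electronic barrier of 60.6 kcal/mol; in free energy it stands at 68.5 kcal/mol: a correction of +7.9 kcal/mol. Two molecules become one unit at the saddle point, so free motion turns into vibration: the entropy term alone comes to +12.5 kcal/mol. +8.1 kcal/mol is the median correction over 74 of the class's steps, and +7.2 kcal/mol to +9.0 kcal/mol holds four in five of them; the step told here lies inside that range. The rule to carry over: electronic barrier plus 8.1 kcal/mol gives the barrier in free energy, within 0.9 kcal/mol for at least four in five counted steps. Here: 68.7 kcal/mol by the sum, 68.5 kcal/mol by the calculation: 0.2 kcal/mol apart, inside the margin. B3LYP-D3(BJ)/def2-SVP puts this step's electronic barrier too low: on the same geometries ωB97M-V/def2-TZVP gives 68.9 kcal/mol.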